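Question: for the step `[H]/N=[CH:6]/[C:7](=C)[N:9]=[C:1](C)[CH3:3]>>C=[C:7]=[N:9][C:1](C)=[CH2:3].N=[CH2:6]`, which bonds change, what does the saddle point look like, and what does the step cost?

Answer. One bond forms, C6-H3. Two bonds break, C3-H3 and C7-C6. In the reactant `[H]/N=[CH:6]/[C:7](=C)[N:9]=[C:1](C)[CH3:3]`, H3 sits on the methyl carbon C3, which is bonded to the imine carbon C1. C1 is double-bonded to N9, and N9 is singly bonded to C7, which carries a terminal methylene group and the aldimine carbon C6. In the products, C3-C1 rises to a double bond, C1-N9 drops to a single bond and C7-N9 rises to a double bond. This gives `C=[C:7]=[N:9][C:1](=[CH2:3])C`, while C6 leaves with H3 as `[CH2:6]=N`. The reacting atoms C1, C3, H3, C6, C7 and N9 form a ring of six atoms at the transition state. The open questions are these: how long are the three forming and breaking bonds there, how far has each changed, and how high is the barrier?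

The RGD1 data set reports no path followed from this saddle point at a DFT level; it assigned the saddle point to this reaction with a trained classifier. The saddle point and the energies are the set's: electronic energies at B3LYP-D3/TZVP in the gas phase, each side as the set optimised it, each molecule on its own. Ours, at B3LYP-D3(BJ)/def2-SVP on the set's geometries, are the bond orders (Wiberg, IAO basis) and the IAO charges.

The optimised saddle point has 1.21 Å for C6-H3 and 1.63 Å for C3-H3 and 1.88 Å for C7-C6 at the transition state. On the shares of change for the hydrogen transfer: C6-H3 stands at 68% of its change in bond order, and C3-H3 stands at 73% of its change in bond order. For the carbon-carbon bond, C7-C6 stands at 51% of its change in bond order. Set against the hydrogen's new bond, at the transition state, C7-C6 is less advanced than C6-H3. Which side does the saddle point look like? In the calculation, the transition state is late.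

Now the energies. The climb comes out as a barrier of 76.4 kcal/mol above the reactant. Comparing the two sides, the calculation finds a reaction energy of 36.0 kcal/mol. For the way back there is a reverse barrier of 40.4 kcal/mol above the separate products.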